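What exactly changes in this molecule, and which atoms take part?

Take the drawing as it stands: `FC(F)(F)/C=C(C(F)(F)F)/[CH:2]=[CH:7]\[CH:1]=[CH:4]/[CH3:6]>>FC(F)(F)/C=C(\C(F)(F)F)[CH2:2]/[CH:7]=[CH:1]\[CH:4]=[CH2:6]`.

The step drawn here, read from left to right, is a [1,5]-sigmatropic hydrogen shift.

Begin with what sits on the reacting atoms. The reactant is an open chain of carbons with three double bonds in a row, each separated from the next by one single bond. At one end of the chain stands a methyl carbon, C6, and H6 is one of its three hydrogens. C6 is joined to C4, and the chain runs on through C1 and C7 to C2. The double bonds in this stretch lie between C4 and C1 and between C7 and C2. C4, C1 and C7 each bear one hydrogen and no substituent. C2 also bears one hydrogen, and its other neighbour is an unlabelled alkene carbon. That carbon carries a trifluoromethyl group and is double-bonded to a further carbon, which bears one hydrogen and the second trifluoromethyl group. So both trifluoromethyl groups stand beyond C2, and neither sits on a reacting atom.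

Now the bonds. H6-C2 forms and H6-C6 breaks, so H6 ends on the other end of the five-carbon stretch. Between those two carbons, C6-C4 rises to a double bond, C1-C7 rises to a double bond, C4-C1 drops to a single bond and C7-C2 drops to a single bond. What is new in the product is a methylene end at C6, a diene running from C7 through C1 and C4 to C6, and a methylene carbon at C2, bearing H6, which separates that diene from the alkene with the two trifluoromethyl groups.

Counted from the reactant at its lowest located minimum; in this class one molecule passes through the saddle point; all at B3LYP-D3(BJ)/def2-SVP in the gas phase, the geometries and harmonic frequencies too.

Added here is the change in zero-point energy, the energy that a molecule's vibrations keep even at absolute zero.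

This reaction's barrier: 36.7 kcal/mol in electronic energy, 33.7 kcal/mol with zero-point energy; the correction is -3.0 kcal/mol.

610 reactions counted for the class: a median correction of -3.0 kcal/mol, four in five between -3.5 kcal/mol and -2.4 kcal/mol.

For a further reaction of the class: its electronic barrier less 3.0 kcal/mol, margin 0.6 kcal/mol: enough in at least four of five counted reactions.

Here: 36.7 kcal/mol less 3.0 kcal/mol leaves 33.7 kcal/mol, against 33.7 kcal/mol computed: 0.0 kcal/mol apart, inside the margin.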